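I start at the reactant end of the path, where no bond has started to change, and with the drawing, which is what a synthetic chemist reads at this stage. The step as drawn is `C[C:5]([O:3][CH2:8][C:6](c1ccccc1)=[CH2:4])=[S:7]>>C[C:5](=[O:3])[S:7][CH2:4][C:6](c1ccccc1)=[CH2:8]`. The step drawn here, read from left to right, is a concerted [3,3] rearrangement of an O-allylic thiono compound to the S-allylic thiolo compound.

On the left, C5 carries a methyl group, a double bond to S7 and a single bond to O3. O3 is bonded to the methylene carbon C8, and C8 is joined to C6, which carries the phenyl ring and a double bond to the other methylene carbon, C4. On the right, C5 has its double bond to O3 and a single bond to S7, S7 is bonded to C4, and the double bond from C6 goes to C8. One bond forms, S7-C4, and one breaks, O3-C8. In the drawing, C5-O3 rises to a double bond, S7-C5 drops to a single bond, C8-C6 rises to a double bond and C6-C4 drops to a single bond. The two methylene carbons swap jobs: C8 holds the oxygen on the left and the double bond on the right, and C4 holds the double bond on the left and the sulfur on the right.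

Two ground rules for the numbers that come next. Barriers are counted from the minimum at the reactant end of the path; unless something else is named they are given in electronic energy, in the gas phase, at B3LYP-D3(BJ)/def2-SVP. Also, by bond order is meant the Wiberg bond order in the IAO basis, by charge the IAO charge.

The atoms to watch are S7 and C4, and the bond to watch is O3-C8. 4% of the way along the stretch of the path in which the bonds change the electronic energy at B3LYP-D3(BJ)/def2-SVP in the gas phase lies 20.1 kcal/mol above the minimum at the reactant end of the path; S7-C4 measures 2.75 Å (bond order 0.08), O3-C8 measures 1.53 Å (0.83). Along the path the bonds change in one stage.

Where does the transition state lie? The transition state is reached at 32% of the stretch of the path in which the bonds change. How high is it? The calculation puts the climb at a barrier of 29.0 kcal/mol in electronic energy above the minimum at the reactant end of the path at B3LYP-D3(BJ)/def2-SVP in the gas phase. A second method on the same geometry gives a barrier of 32.7 kcal/mol in electronic energy above the minimum at the reactant end of the path at ωB97M-V/def2-TZVP//B3LYP-D3(BJ)/def2-SVP in the gas phase.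

How far have the forming and breaking bonds come at that saddle point? The two forming and breaking bonds have made 40% of their change in bond order at the transition state, on average: by that measure (under 40% early, over 60% late) it is central; where it lies on the way, in per cent of the stretch, is another measure. At the transition state the reacting atoms S7, C5, O3, C8, C6 and C4 form a ring of six atoms, lying roughly as in the chair form of cyclohexane.

On the far side of the transition state, S7-C4 and O3-C8 are again the bonds to read. 96% of the way along the stretch of the path in which the bonds change the electronic energy at B3LYP-D3(BJ)/def2-SVP in the gas phase lies 6.3 kcal/mol above the minimum at the reactant end of the path; S7-C4 measures 1.98 Å (bond order 0.89), O3-C8 measures 2.51 Å (0.03). The point at 96% of that stretch is not the path's end: its energy stands 17.9 kcal/mol above the minimum at the product end of the path. For the step as a whole the calculation finds a reaction energy of -11.6 kcal/mol in electronic energy between the minima at the two ends of the path at B3LYP-D3(BJ)/def2-SVP in the gas phase.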